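The ring in `COC(=O)[C@@H:2]1[CH2:4][N:7]1[N:8]=O` has three members: C2, C4 and N7. C2 carries the methyl ester group, C4 is a methylene end, and N7 carries the nitroso group, bonded through N8. The step as drawn runs `COC(=O)[C@@H:2]1[CH2:4][N:7]1[N:8]=O>>COC(=O)[CH:2]=[CH2:4].O=[N+:8]=[N-:7]`. As drawn, from left to right, this step is a cheletropic loss of nitrous oxide from an N-nitrosoaziridine. Both ring bonds to N7, C2-N7 and C4-N7, break. C2-C4 rises to a double bond in `C=CC(=O)OC`, and N7-N8 rises to a double bond in `[N-]=[N+]=O`.

The saddle point of this step and the minima on both sides were optimised at B3LYP-D3(BJ)/def2-SVP, and the other levels taken up here are single points on those geometries. The optimised saddle point is s-cis: the non-reacting carbonyl group on C2 has its oxygen on the same side of its bond to C2 as the forming double bond C2-C4. How high does the saddle point lie above the reactant? How much energy separates the two sides? And how far do these numbers differ from level to level?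

Unless something else is named, an energy here is an electronic energy at B3LYP-D3(BJ)/def2-SVP in the gas phase, and a barrier is counted from the reactant at its lowest located minimum. The calculation arrives at a barrier of 26.2 kcal/mol in electronic energy above the reactant at its lowest located minimum at B3LYP-D3(BJ)/def2-SVP in the gas phase. For the two sides it finds a reaction energy in electronic energy between the separate, relaxed molecules of the two sides at B3LYP-D3(BJ)/def2-SVP in the gas phase that comes to -26.0 kcal/mol.

The next level keeps the basis set and takes another functional: PBE0-D3(BJ)/def2-SVP. This single point yields a barrier of 31.0 kcal/mol in electronic energy above the reactant at its lowest located minimum at PBE0-D3(BJ)/def2-SVP//B3LYP-D3(BJ)/def2-SVP in the gas phase. For the two sides it yields a reaction energy in electronic energy between the separate, relaxed molecules of the two sides at PBE0-D3(BJ)/def2-SVP//B3LYP-D3(BJ)/def2-SVP in the gas phase that comes to -19.6 kcal/mol. Set against B3LYP-D3(BJ)/def2-SVP, PBE0-D3(BJ)/def2-SVP//B3LYP-D3(BJ)/def2-SVP raises the barrier, counted from the reactant at its lowest located minimum, by 4.8 kcal/mol, both in electronic energy in the gas phase.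

The remaining single point uses M06-2X/def2-TZVP, which has a functional and a basis set of its own. Here the saddle point stands at a barrier of 34.1 kcal/mol in electronic energy above the reactant at its lowest located minimum at M06-2X/def2-TZVP//B3LYP-D3(BJ)/def2-SVP in the gas phase. The two sides are separated by a reaction energy in electronic energy between the separate, relaxed molecules of the two sides at M06-2X/def2-TZVP//B3LYP-D3(BJ)/def2-SVP in the gas phase that comes to -24.1 kcal/mol. Set against B3LYP-D3(BJ)/def2-SVP, M06-2X/def2-TZVP//B3LYP-D3(BJ)/def2-SVP raises the barrier, counted from the reactant at its lowest located minimum, by 7.9 kcal/mol, both in electronic energy in the gas phase.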